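On seeing the two structures, the forecaster thought at once of a small ring that opens by giving up one single bond. You can read the bookkeeping off the drawings yourself. The reactant `[H]/N=[C:5]1\[CH:9]=[CH:4][CH2:6]1` is a ring of four carbon atoms, C5, C9, C4 and C6, with a nitrogen doubly bonded to C5 outside the ring. The product `N=[C:5]=[CH:9][CH:4]=[CH2:6]` is an open chain. Which bond goes? C6-C5 breaks. C9-C5 rises to a double bond, C9-C4 drops to a single bond, and C4-C6 rises to a double bond.

How did the reasoning run from there? The forecaster reasoned that opening the ring releases energy, and it reasoned that the cumulated double bonds of the product take some of that release back. It expected the two sides to lie close in energy, so the transition state should stand in the middle between them. The forecaster pictured the breaking bond stretched beyond a normal single bond at the saddle point. On the barrier, the forecaster argued that the nitrogen could take up electron density developing at C5, which should ease the climb somewhat. The forecaster thought that a carbon-carbon single bond would nonetheless have to be stretched before the new double bonds could pay anything back.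

The RGD1 data set reports no path followed from this saddle point at a DFT level; it assigned the saddle point to this reaction with a trained classifier. The saddle point and the energies are the set's: electronic energies at B3LYP-D3/TZVP in the gas phase, each side as the set optimised it. Ours, at B3LYP-D3(BJ)/def2-SVP on the set's geometries, are the bond orders (Wiberg, IAO basis) and the IAO charges. The direction told here is the opposite of the one that the set lists, and the barrier at the set's level is counted from the set's own energies of the saddle point and of the side told here as the reactant.

Now look at the saddle point, where the reacting atoms form a ring of four atoms. What has become of the breaking bond? The optimised structure has C6-C5 measuring 2.10 Å at the transition state. On that distance: the forecast of 2.15 Å for C6-C5 came out 0.05 Å too long, which counts as a hit. The bond order tells you how much bonding remains, and the calculation finds a C6-C5 bond order of 0.48. Around the rest of the ring you meet a C9-C5 bond order of 1.36, a C9-C4 bond order of 1.47 and a C4-C6 bond order of 1.38. How far has the breaking bond come? C6-C5 has made 54% of its change in bond order. The blind forecast that the transition state would be central holds: the saddle point is central.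

That leaves the energies. Between the two sides the computed balance is a -6.7 kcal/mol reaction energy. For the way back you have a 39.2 kcal/mol reverse barrier above the product. And how high is the climb in the direction told here? The ring opening faces a 32.5 kcal/mol barrier above the reactant. As for that height, the blind forecast of 31.0 kcal/mol for the barrier came out 1.5 kcal/mol too low, which counts as a hit.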